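Look with me at the reactant, `O=C[C:2]1([CH:4]=[O:1])C[CH2:7]1`. What sits on the reacting atoms? C2 is a carbon of a three-membered ring, and it carries two aldehyde groups. One of them, made of C4 and O1, takes part in the step; the other is a bystander and appears unchanged in the product. C7 is a methylene carbon of the small ring, bonded directly to C2.

Now look at the product, `O=C[C:2]1=[CH:4][O:1][CH2:7]C1`. What has to happen to get there? C2-C7 breaks, so the three-membered ring opens. C7-O1 forms, and the methylene carbon ends up on the aldehyde oxygen. C4-O1 drops to a single bond, and C2-C4 rises to a double bond. The product as drawn is a five-membered ring holding one oxygen.

How do the reacting atoms arrange themselves on the way? At the saddle point O1, C4, C2 and C7 form a ring of four atoms. The saddle point and the minima on both sides of it were optimised at B3LYP-D3(BJ)/def2-SVP; every other level here is a single point on those geometries.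

That leaves you with the questions of this hour. How high is the barrier of this step, and what does the number become when you go to another level? You need a convention before any energy: barriers are counted from the minimum at the reactant end of the path; unless something else is named they are given in electronic energy, in the gas phase, at B3LYP-D3(BJ)/def2-SVP.

Take the shifts one level after another. Which way does the M06-2X level go? The calculation finds that, in electronic energy in the gas phase, the change from B3LYP-D3(BJ)/def2-SVP to M06-2X/def2-TZVP//B3LYP-D3(BJ)/def2-SVP raises the barrier, counted from the minimum at the reactant end of the path, by 9.7 kcal/mol. And the ωB97M-V level? Here, in electronic energy in the gas phase, the change from B3LYP-D3(BJ)/def2-SVP to ωB97M-V/def2-TZVP//B3LYP-D3(BJ)/def2-SVP raises the barrier, counted from the minimum at the reactant end of the path, by 6.9 kcal/mol.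

Now you can set the barriers themselves side by side, in the same order of levels: the barrier in electronic energy above the minimum at the reactant end of the path in the gas phase, always with the saddle point and the minima on both sides as optimised at B3LYP-D3(BJ)/def2-SVP, comes to 40.0 kcal/mol at B3LYP-D3(BJ)/def2-SVP, 49.7 kcal/mol at M06-2X/def2-TZVP and 46.9 kcal/mol at ωB97M-V/def2-TZVP.

What about the two ends of the path? At the geometry's own level the step has a reaction energy of -8.6 kcal/mol in electronic energy between the minima at the two ends of the path at B3LYP-D3(BJ)/def2-SVP in the gas phase. Next comes a reaction energy of -6.0 kcal/mol in electronic energy between the minima at the two ends of the path at M06-2X/def2-TZVP//B3LYP-D3(BJ)/def2-SVP in the gas phase. The third level gives you a reaction energy of -7.2 kcal/mol in electronic energy between the minima at the two ends of the path at ωB97M-V/def2-TZVP//B3LYP-D3(BJ)/def2-SVP in the gas phase.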